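`Clc1ccc([C:8]#[N+:4][S-:5])cc1.O=C[CH:3]=[CH2:1]`

Both reactions start from the same nitrile sulfide, `[S-:5][N+:4]#[C:8]c1ccc(Cl)cc1`, in which C8 carries the chlorophenyl ring and is joined through N4 to S5. The partner is a terminal alkene whose methylene end is C1. The other alkene carbon, C3, carries the group that varies: a formyl group in `[CH2:1]=[CH:3]C=O`, and in `C=Cc1ncco1` an oxazol-2-yl ring, attached through the ring carbon between nitrogen and oxygen.

Which atoms react? Two bonds form, C8-C1 and S5-C3, while C1-C3 drops to a single bond and C8-N4 drops from a triple to a double bond. C3 is one of the atoms that gains a bond, so the change sits directly on a reacting atom.

What should that change do? From these structures the forecaster reasoned that the nitrile sulfide would be the nucleophilic partner and the alkene the acceptor. The forecaster expected the barrier to depend mainly on how strongly the group on C3 pulls electron density out of the double bond. A formyl group conjugated directly with the alkene should show its full acceptor character. The oxazol-2-yl ring should withdraw too, but the forecaster judged its net effect to be clearly weaker than that of a free aldehyde. The forecaster expected the formyl member to have the lower barrier, and it reasoned that the gap would stay moderate because the ring should still give some activation.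

What follows is electronic energy at ωB97M-V/def2-TZVP on geometries from B3LYP-D3(BJ)/def2-SVP in the gas phase wherever nothing else is named, with each barrier counted from the separated molecules. On the order of the two members, the blind forecast that the formyl member would have the lower barrier holds: the barrier in electronic energy above the separated molecules at ωB97M-V/def2-TZVP//B3LYP-D3(BJ)/def2-SVP in the gas phase for the formyl member, 5.5 kcal/mol, is lower than that for the oxazol-2-yl member, 6.8 kcal/mol. As for the size of the gap, the blind forecast of 3.0 kcal/mol for the gap by which the formyl member would lie below the other, both barriers taken in electronic energy above the separated molecules at ωB97M-V/def2-TZVP//B3LYP-D3(BJ)/def2-SVP in the gas phase, came out 1.7 kcal/mol too large, which counts as a hit.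

What does the exchange on C3 do to the barrier? With the oxazol-2-yl ring on C3 where the formyl group stood, the barrier in electronic energy above the separated molecules at ωB97M-V/def2-TZVP//B3LYP-D3(BJ)/def2-SVP in the gas phase of the oxazol-2-yl member lies 1.3 kcal/mol above that of the formyl member.

What happens at the two saddle points? The group that varies stands on C3, and the bond to ask about there is S5-C3. The other forming bond is C8-C1, at the methylene end of the alkene. By bond order is meant the Wiberg bond order in the IAO basis, at B3LYP-D3(BJ)/def2-SVP. On these two bonds and on how evenly they change, the two members are about the same in the mean share of their change in bond order that the two forming bonds have made, the share of its change in bond order that C8-C1 has made, the share of its change in bond order that S5-C3 has made and the synchronicity, all at the transition state. Along the reaction path, the transition state is early in both members.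

Where does the step end? Both members close a ring that holds C8, N4, S5, C3 and C1, giving `O=C[C@@H]1CC(c2ccc(Cl)cc2)=NS1` and `Clc1ccc(C2=NS[C@@H](c3ncco3)C2)cc1`. For this end point, the reaction energy in electronic energy between the separate, relaxed molecules of the two sides at ωB97M-V/def2-TZVP//B3LYP-D3(BJ)/def2-SVP in the gas phase for the formyl member, -51.6 kcal/mol, and that for the oxazol-2-yl member, -51.1 kcal/mol, are about the same.

One pair of barriers remains, taken at the level of the geometries. The barrier in electronic energy above the separated molecules at B3LYP-D3(BJ)/def2-SVP in the gas phase for the oxazol-2-yl member, 1.9 kcal/mol, is higher than that for the formyl member, 0.4 kcal/mol.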